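The forecaster could see the structures and the bonds that change. It could not see a single number of the calculation. Here is the step as drawn: `CC(C)[C@]1(C)C[C@@H:4]2[CH:2]=[N:5][C@@:7]1(C)[N:8]=[N:3]2>>CC(C)[C@]1(C)C[CH:4]=[CH:2][N:5]=[C:7]1C.[N:3]#[N:8]`.

As drawn, from left to right, this step is a retro-Diels-Alder loss of dinitrogen from the bicyclic adduct of an azine and an alkene.

Reading the drawing, C7 carries a methyl group and is bonded to N5 and N8. C4 carries one hydrogen and is bonded to N3, C2 and the ring methylene. C2 is doubly bonded to N5. N8 and N3 are doubly bonded to each other and bridge C7 and C4. C7-N8 and N3-C4 break, and N8 and N3 leave as dinitrogen.

From these structures the forecaster reasoned that C7-N8 would be the longer of the two bonds at the transition state. It thought the methyl group on C7 and the neighbouring N5 would help that bond loosen. It judged that C4 would get less help from its neighbours. N3-C4 should therefore stay the shorter bond at the saddle point.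

For the height of the barrier, the forecaster reasoned that a bridged skeleton of this kind would give up dinitrogen readily. It argued that the ring being formed and the substitution at C7 should make the loss cheaper than in an all-carbon analogue.

For the look of the transition state, the forecaster judged that the large release of energy would pull the saddle point toward the reactant, but it thought the stretching of both bonds would pull it back. It concluded that the transition state would be central.

Now the computed structures. The path starts with C7-N8 at 1.53 Å at the reactant end of the path and N3-C4 at 1.51 Å. The saddle point, which has a single imaginary frequency of 492i cm-1, shows C7-N8 at 1.82 Å at the transition state.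

The forecast of 2.20 Å for C7-N8 came out 0.38 Å too long.

At the C4 end of the bridge the optimised structure has N3-C4 at 1.82 Å.

The forecast of 1.90 Å for N3-C4 came out 0.08 Å too long, which counts as a hit.

Side by side, C7-N8 at the transition state, 1.82 Å, and N3-C4, 1.82 Å, are about the same.

Lengths are one measure, and bond orders are another. By bond order is meant the Wiberg bond order in the IAO basis, by charge the IAO charge, at B3LYP-D3(BJ)/def2-SVP. The two breaking bonds stand with a C7-N8 bond order of 0.57 at the transition state and an N3-C4 bond order of 0.59. Between the two departing nitrogens the calculation has an N8-N3 bond order of 2.32. The atoms left behind show a C7-N5 bond order of 1.24, a C4-C2 bond order of 1.23 and a C2-N5 bond order of 1.59.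

How far has each breaking bond come? C7-N8 has covered 37% of the way to its product bond order. Likewise, N3-C4 has covered 37% of the way to its product bond order. On average the two breaking bonds stand at 37% of their change in bond order.

The blind forecast that the transition state would be central does not hold: the transition state is early.

N3-C4 and C7-N8 are about equally far along at the transition state. Along the path N3-C4 and C7-N8 change together, and along the path the bonds change in one stage. Of the stretching of the two breaking bonds in the imaginary mode, N3-C4 makes up 58%.

The two carbons that give up nitrogen can be read from their charges. The path takes C7 from a charge of 0.17 e on C7 at the reactant end of the path to a charge of 0.18 e on C7 at the transition state. For the other carbon the same two points give a charge of -0.08 e on C4 at the reactant end of the path and a charge of -0.10 e on C4 at the transition state.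

That leaves the energy. Energies are given in electronic energy at ωB97M-V/def2-TZVP//B3LYP-D3(BJ)/def2-SVP in the gas phase, unless something else is named, and a barrier is counted from the reactant at its lowest located minimum. Between the two sides of the step stands a -36.5 kcal/mol reaction energy in electronic energy between the separate, relaxed molecules of the two sides at ωB97M-V/def2-TZVP//B3LYP-D3(BJ)/def2-SVP in the gas phase.

Going from the gas phase to the SMD (solvation model based on density) continuum model of acetonitrile at B3LYP-D3(BJ)/def2-SVP, in electronic energy, raises the barrier, counted from the reactant at its lowest located minimum, by 2.0 kcal/mol. Going from the gas phase to the SMD (solvation model based on density) continuum model of toluene at B3LYP-D3(BJ)/def2-SVP, in electronic energy, moves the barrier, counted from the reactant at its lowest located minimum, by 1.0 kcal/mol, which counts as about the same.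

The barrier in electronic energy above the reactant at its lowest located minimum in the gas phase, always with the saddle point and the minima on both sides as optimised at B3LYP-D3(BJ)/def2-SVP, comes to 6.3 kcal/mol at B3LYP-D3(BJ)/def2-SVP, 8.4 kcal/mol at M06-2X/6-311+G(d,p), 9.6 kcal/mol at PBE0-D3(BJ)/def2-SVP, 9.7 kcal/mol at ωB97X-D/def2-TZVP and 9.5 kcal/mol at ωB97M-V/def2-TZVP.

The blind forecast of 28.0 kcal/mol for the barrier in electronic energy above the reactant at its lowest located minimum at ωB97M-V/def2-TZVP//B3LYP-D3(BJ)/def2-SVP in the gas phase came out 18.5 kcal/mol too high.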